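`[CH2:8]=[O+:2][O-:4].O=C1CC[CH:7]=[C:9]1Br>>O=C1CC[C@@H:7]2[O:4][O:2][CH2:8][C@:9]12Br`

`[CH2:8]=[O+:2][O-:4].C[C:9]1=[CH:7]CCC1=O>>C[C@:9]12C(=O)CC[C@H:7]1[O:4][O:2][CH2:8]2`

Taken from left to right as drawn, the one reaction is a 1,3-dipolar cycloaddition of a carbonyl oxide to an alkene and so is the other.

The bromo member and the methyl member start from the same small partner on the left-hand side, the carbonyl oxide. Its chain runs C8, O2, O4: a methylene carbon, a middle oxygen with a formal plus charge and an end oxygen with a formal minus charge. The second molecule on the left-hand side of each reaction is a five-membered ring ketone. Its ring double bond lies between C9 and C7, and C9 is bonded to the ketone carbon. The right-hand side of each reaction holds one molecule with two fused rings: the carbon ring of the ketone and a new ring that runs C9, C8, O2, O4, C7 and back to C9. The right-hand side has two bonds that the left-hand side has not, C8-C9 and O4-C7. C8-O2 drops to a single bond, C9-C7 drops to a single bond, and the formal charges on O2 and O4 are gone. The one group that is changed is the substituent on C9: a bromine atom in the bromo member, a methyl group in the methyl member. On both sides of each reaction it sits directly on C9, an atom whose bonds change.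

Both reaction energies are defined alike: the difference between the separate, relaxed molecules of the two sides, with the left-hand side subtracted; reactants and products keep the structures optimised at B3LYP-D3(BJ)/def2-SVP, at whichever level their energy is computed; neither the kind of energy nor the medium changes: each number is an electronic reaction energy in the gas phase; reaction energies are ranked with their signs, the more negative being the lower, and not ranked at 1.0 kcal/mol or less apart.

Taken at B3LYP-D3(BJ)/def2-SVP, the reaction energy is -63.7 kcal/mol in the bromo member's case and -62.4 kcal/mol in the methyl member's; the bromo member's reaction energy is the lower of the two, by 1.3 kcal/mol.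

At B3LYP-D3(BJ)/def2-TZVP, -56.1 kcal/mol is computed as the reaction energy of the bromo member, -54.5 kcal/mol as that of the methyl member: the bromo member is lower in reaction energy by 1.6 kcal/mol.

The difference, the methyl member's reaction energy less the bromo member's, is what a formal exchange would cost or give: the methyl member's reaction forwards together with the bromo member's backwards.

The bromo member's reaction energy shifts by +7.6 kcal/mol between B3LYP-D3(BJ)/def2-SVP and B3LYP-D3(BJ)/def2-TZVP; the methyl member's shifts by +7.9 kcal/mol; the difference reads +1.3 kcal/mol at B3LYP-D3(BJ)/def2-SVP and +1.6 kcal/mol at B3LYP-D3(BJ)/def2-TZVP and so changes by 0.3 kcal/mol.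

In this class, where 196 pairs of 175 reactions are counted, the median sizes are 6.9 kcal/mol for the shift of a reaction energy and 0.4 kcal/mol for the change of a difference; in eight pairs out of ten the change stays at 0.9 kcal/mol or less; a lower member is named at B3LYP-D3(BJ)/def2-SVP in 136 pairs; at B3LYP-D3(BJ)/def2-TZVP that member stays lower in 126, gives way in none, and the call is too close in 10; this pair is part of that count.

For a pair of the class that was not counted, take the difference at B3LYP-D3(BJ)/def2-TZVP to be its value at B3LYP-D3(BJ)/def2-SVP: within 0.9 kcal/mol of that value eight times out of ten; of the 136 ranked pairs the ranking survives in 126; single reaction energies are shifted at least twice as much, 6.9 kcal/mol against 0.4 kcal/mol in the median; what is measured is the change of level, not the error of either level.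

Held against that rule, this pair's difference changes by 0.3 kcal/mol, within the rule's 0.9 kcal/mol; the ranking is the same both times: the bromo member lies lower at B3LYP-D3(BJ)/def2-SVP and at B3LYP-D3(BJ)/def2-TZVP.

How often such an estimate holds was counted on some computed cases of the class; for further cases it may hold less often.

With the geometries unchanged, a better level, ωB97M-V/def2-TZVP, gives reaction energies of -67.2 kcal/mol for the bromo member and -66.2 kcal/mol for the methyl member.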